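`FC(F)[C:3]#[N+:8][S-:4].C[C:2]1=[CH:6]CCC1=O`

Before any number, what do the drawings settle? One partner in both reactions is the nitrile sulfide `FC(F)[C:3]#[N+:8][S-:4]`: C3 carries the difluoromethyl group and is joined to N8, and N8 is joined to S4. The other partner is a cyclopentenone whose ring double bond runs between C2 and C6. In `C[C:2]1=[CH:6]CCC1=O` C2 bears the methyl group and is bonded to the ring carbonyl carbon, while C6 bears one hydrogen. In `CO[C:2]1=[CH:6]CCC1=O` a methoxy group stands on C2 in place of the methyl group, and that is the whole change. The new bonds are C3-C6 and S4-C2. The varied group stands directly on an atom that gains a bond.

What should that swap do to the barrier? The forecaster reasoned that a methoxy group would push electron density into the double bond. It expected this conjugation to be lost as C2 turns tetrahedral. It expected the donation to leave the alkene less electron-poor for the dipole. A methyl group should donate only weakly and should leave the enone more of that character. The forecaster judged a gain from oxygen and sulfur sharing C2 to be the smaller effect. The forecaster concluded that the methyl member would have the lower barrier. It guessed a size for the gap too.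

The level is ωB97M-V/def2-TZVP//B3LYP-D3(BJ)/def2-SVP in the gas phase and the energies are given in electronic energy, unless something else is named; a barrier is counted from the separated molecules. The blind forecast that the methyl member would have the lower barrier does not hold: the barrier in electronic energy above the separated molecules at ωB97M-V/def2-TZVP//B3LYP-D3(BJ)/def2-SVP in the gas phase for the methyl member, 5.9 kcal/mol, is higher than that for the methoxy member, 3.3 kcal/mol. As for the size of the gap, the blind forecast of 1.5 kcal/mol for the gap by which the methyl member would lie below the other, both barriers taken in electronic energy above the separated molecules at ωB97M-V/def2-TZVP//B3LYP-D3(BJ)/def2-SVP in the gas phase, came out 4.1 kcal/mol too large. From one member to the other, the barrier in electronic energy above the separated molecules at ωB97M-V/def2-TZVP//B3LYP-D3(BJ)/def2-SVP in the gas phase of the methyl member lies 2.6 kcal/mol above that of the methoxy member.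

What then differs at the transition state? By bond order is meant the Wiberg bond order in the IAO basis, by charge the IAO charge, at B3LYP-D3(BJ)/def2-SVP. The transition state is early in both members. How much of the two new bonds exists at that point? The mean share of their change in bond order that the two forming bonds have made at the transition state of the methyl member, 22%, is larger than that at the transition state of the methoxy member, 16%. And how evenly do C3-C6 and S4-C2 share the change? The synchronicity at the transition state of the methoxy member, 0.58, is smaller than that at the transition state of the methyl member, 0.75. Where does the step end? The reaction energy in electronic energy between the separate, relaxed molecules of the two sides at ωB97M-V/def2-TZVP//B3LYP-D3(BJ)/def2-SVP in the gas phase for the methoxy member, -55.2 kcal/mol, and that for the methyl member, -56.2 kcal/mol, are about the same. Does the gap hang on the energy method? The barrier in electronic energy above the separated molecules at B3LYP-D3(BJ)/def2-SVP in the gas phase for the methoxy member, -5.2 kcal/mol, is lower than that for the methyl member, -0.9 kcal/mol.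

That leaves the charges on the reacting atoms, beginning with the carbon that bears the varied group. The charge on C2 at the transition state of the methoxy member, 0.16 e, is more positive than that at the transition state of the methyl member, -0.02 e. At the other end of the old double bond, the charge on C6 at the transition state of the methoxy member, -0.18 e, is more negative than that at the transition state of the methyl member, -0.14 e. At the carbon of the dipole, the charge on C3 at the transition state of the methoxy member, 0.05 e, and that at the transition state of the methyl member, 0.05 e, are about the same. Then comes S4, which closes onto C2. The charge on S4 at the transition state of the methoxy member, -0.01 e, is more negative than that at the transition state of the methyl member, 0.06 e. Does the charge on S4 go along with the barrier in this pair?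

In this pair the lower barrier in electronic energy above the separated molecules at ωB97M-V/def2-TZVP//B3LYP-D3(BJ)/def2-SVP in the gas phase goes with the more negative charge on S4 at the transition state.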